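The step as drawn: `CNCC(=O)Nc1cc(OC)ccc1[C:5](c1ccc2c(c1)C=CC(C)(C)O2)=[CH2:6].C[C:9](C)C>>CNCC(=O)Nc1cc(OC)ccc1[C:5](c1ccc2c(c1)C=CC(C)(C)O2)[CH2:6][C:9](C)(C)C`. OrbMol v2, a neural network potential, gave the structures and energies.

Begin with the alkene of the substrate. C6 is a methylene end with two hydrogens and no other group. C5, its partner in the double bond, carries two aryl rings. One ring bears a methoxy group and, on the ring carbon next to the one joined to C5, an amide nitrogen whose acyl chain ends in a methylamino group. The other ring is fused to a six-membered ring that holds an oxygen atom, a carbon-carbon double bond and a carbon with two methyl groups. On the other side, C9 is the central carbon of the tert-butyl radical and carries three methyl groups.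

In kind, the step is an addition of a carbon radical to the methylene end of a vinyl arene.

Which bonds change? C6-C9 forms, and C6-C5 drops to a single bond. In the product as drawn, C6 is a methylene between C5 and C9, and C5 is the radical carbon, joined to both aryl rings.

How far apart are C6 and C9 at the transition state? The calculation has a C6-C9 distance of 2.35 Å at the transition state. Beside it stands a C6-C9 distance of 1.55 Å at the product end of the path.

How long is C6-C5 in each of the three structures? The optimised geometries have a C6-C5 distance of 1.33 Å at the reactant end of the path, a C6-C5 distance of 1.36 Å at the transition state and a C6-C5 distance of 1.50 Å at the product end of the path.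

How high is the barrier, and where does the step finish in energy? One convention covers both answers: numbers mean electronic energy, gas phase, with barriers from the separated molecules, unless said otherwise.

The calculation puts the addition at a 2.6 kcal/mol barrier. Only one starting conformer was followed. For the step as a whole, it comes to a -31.0 kcal/mol reaction energy, between the separate, relaxed molecules of the two sides. One correction fitted to DFT is in the numbers, the separated reactants raised by four tenths of a kcal/mol. The potential stands in for ωB97M-V/def2-TZVPD.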